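`CO[c:5]1o[cH:9][cH:3][cH:2]1.Clc1ccccc1[CH:7]=[O:4]`

I start with the ring of six reacting atoms. C5, C2, C3 and C9 belong to `COc1ccco1`, and C7 and O4 belong to the carbonyl group of its partner. I write out one reaction as drawn: `CO[c:5]1o[cH:9][cH:3][cH:2]1.Clc1ccccc1[CH:7]=[O:4]>>CO[C@:5]12O[C@H:9]([CH:3]=[CH:2]1)[C@H:7](c1ccccc1Cl)[O:4]2`. I write out the other: `CO[c:5]1o[cH:9][cH:3][cH:2]1.COC(OC)[CH:7]=[O:4]>>COC(OC)[C@@H:7]1[C@H:9]2O[C@:5](OC)([CH:2]=[CH:3]2)[O:4]1`. I read the same changes in both. Two bonds form, C9-C7 and C5-O4. C3-C2 rises to a double bond. C7-O4 drops to a single bond. C9-C3 and C2-C5 drop to single bonds as well.

One thing differs between the two reactions, and that is the group on C7. It is 2-chlorophenyl in one and dimethoxymethyl in the other. C7 is an atom that gains a bond, so the change sits directly on the ring of reacting atoms. I put my questions down now. What does this swap do to the barrier? What happens at each new bond? Where does each step end?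

I need energies for the barrier question. Here the level is ωB97M-V/def2-TZVP//B3LYP-D3(BJ)/def2-SVP in the gas phase, energies are told in electronic energy and a barrier is measured from the separated molecules, save where something else is named. In the calculation, going from the 2-chlorophenyl member to the dimethoxymethyl member lowers the barrier in electronic energy above the separated molecules at ωB97M-V/def2-TZVP//B3LYP-D3(BJ)/def2-SVP in the gas phase by 1.5 kcal/mol, from 12.2 kcal/mol to 10.7 kcal/mol.

Now I look inside each transition state. By bond order is meant the Wiberg bond order in the IAO basis, by charge the IAO charge, at B3LYP-D3(BJ)/def2-SVP. The group sits on C7. The bond to ask about next is C9-C7, and I set it beside C5-O4. How do these two stand in the 2-chlorophenyl member? At the transition state of the 2-chlorophenyl member, C5-O4 is less advanced than C9-C7. And with the dimethoxymethyl group on C7? At the transition state of the dimethoxymethyl member, C9-C7 is further along than C5-O4.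

I move on to the balance between the two new bonds. How evenly do they change? The synchronicity at the transition state of the dimethoxymethyl member, 0.56, is smaller than that at the transition state of the 2-chlorophenyl member, 0.64. What about overall progress and the charges on the four atoms of those bonds? The two members are about the same in the mean share of their change in bond order that the two forming bonds have made, the charge on C9, the charge on C5, the charge on C7 and the charge on O4, all at the transition state. Where on the path do the saddle points sit? The transition state is central in both members.

Now the end of the step. The reaction energy in electronic energy between the separate, relaxed molecules of the two sides at ωB97M-V/def2-TZVP//B3LYP-D3(BJ)/def2-SVP in the gas phase for the dimethoxymethyl member, -10.0 kcal/mol, is lower than that for the 2-chlorophenyl member, -6.5 kcal/mol.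

I close on the two barriers once more, where the barrier in electronic energy above the separated molecules at B3LYP-D3(BJ)/def2-SVP in the gas phase for the 2-chlorophenyl member, 10.9 kcal/mol, is higher than that for the dimethoxymethyl member, 8.3 kcal/mol.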